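`C=[C:6]=[N:5][CH:8]=[C:3]=N`

Let us start with the bonds. You need one new bond, C3-C6, and it forms between two carbons that the reactant `C=[C:6]=[N:5][CH:8]=[C:3]=N` holds apart, with N5 and C8 between them. What else has to give way? Read along the chain C6, N5, C8, C3. N5-C6 drops to a single bond, C8-N5 rises to a double bond, and C8-C3 drops to a single bond. Nothing breaks outright. The product `[H]/N=[C:3]1/[C:6](=C)[N:5]=[CH:8]1` is a ring of four atoms as drawn, with the methylene end still on C6 and the imine nitrogen still on C3.

Now picture the saddle point. The reacting atoms C3, C6, N5 and C8 form a ring of four atoms there. How high does the molecule have to go to reach it? And how does that height read when the name of the level changes? Before any energy you need the convention: what follows is electronic energy at B3LYP-D3(BJ)/def2-SVP in the gas phase wherever nothing else is named, with each barrier counted from the minimum at the reactant end of the path.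

The saddle point and the minima on both sides were optimised at B3LYP-D3(BJ)/def2-SVP, and every other level here is a single point on those geometries. At the geometry's own level the calculation finds a barrier of 35.7 kcal/mol in electronic energy above the minimum at the reactant end of the path at B3LYP-D3(BJ)/def2-SVP in the gas phase. The product end of the path lies at a reaction energy of -4.4 kcal/mol in electronic energy between the minima at the two ends of the path at B3LYP-D3(BJ)/def2-SVP in the gas phase.

What comes next by name? You get a barrier of 36.3 kcal/mol in electronic energy above the minimum at the reactant end of the path at B3LYP/def2-SVP//B3LYP-D3(BJ)/def2-SVP in the gas phase. As for the shift, set against B3LYP-D3(BJ)/def2-SVP, B3LYP/def2-SVP//B3LYP-D3(BJ)/def2-SVP moves the barrier, counted from the minimum at the reactant end of the path, by 0.6 kcal/mol, which counts as about the same, both in electronic energy in the gas phase. The companion figure for the two ends is a reaction energy of -3.9 kcal/mol in electronic energy between the minima at the two ends of the path at B3LYP/def2-SVP//B3LYP-D3(BJ)/def2-SVP in the gas phase.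

Then you turn to the remaining level of the set, which yields a barrier of 37.6 kcal/mol in electronic energy above the minimum at the reactant end of the path at M06-2X/def2-TZVP//B3LYP-D3(BJ)/def2-SVP in the gas phase. Here the ring closure comes with a reaction energy of -4.9 kcal/mol in electronic energy between the minima at the two ends of the path at M06-2X/def2-TZVP//B3LYP-D3(BJ)/def2-SVP in the gas phase. And the shift for the barrier? Set against B3LYP-D3(BJ)/def2-SVP, M06-2X/def2-TZVP//B3LYP-D3(BJ)/def2-SVP raises the barrier, counted from the minimum at the reactant end of the path, by 1.9 kcal/mol, both in electronic energy in the gas phase.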